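The labels mark the bonds to make and to break: `CC[C:3]#[N+:9][CH2-:5].C[C:4]#[C:2]Br>>CC[C:3]1=[N:9][CH2:5][C:2](Br)=[C:4]1C`. The step drawn here, read from left to right, is a 1,3-dipolar cycloaddition of a nitrile ylide to an alkyne.

Two bonds have to be made, C3-C4 and C5-C2, and none has to be broken outright. C3-C4 joins the nitrile carbon of the ylide to the methyl-bearing carbon of the alkyne. C5-C2 joins the methylene end of the ylide to the bromine-bearing carbon of the alkyne. C4-C2 drops to a double bond.

The working part of the ylide is a row of three atoms: C3, N9 and C5. C3 carries an ethyl group and is triple-bonded to N9. N9 stands in the middle of the row and has the formal positive charge. C5 is the methylene end, with two hydrogens and the formal negative charge, and the molecule as a whole is neutral. The alkyne is a three-carbon chain with its triple bond between C4 and C2. C4 carries a methyl group, C2 carries the bromine, and neither of these two carbons has a hydrogen. The ends of the row, C3 and C5, are therefore the atoms that meet the two ends of the triple bond, and the drawing pairs the ethyl-bearing carbon with the methyl-bearing one.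

New in the product is a five-membered ring of C3, C4, C2, C5 and N9, with a carbon-nitrogen double bond between C3 and N9 and a carbon-carbon double bond between C4 and C2. The formal charges are gone, and C5 is now a ring methylene bonded to the bromine-bearing C2.

Counted from the separated molecules; in this class two molecules meet at the saddle point; all at B3LYP-D3(BJ)/def2-SVP in the gas phase, the geometries and harmonic frequencies too. Vibrations keep half a quantum each even at absolute zero: the zero-point energy; its change on the way to the saddle point goes into the barrier. 6.2 kcal/mol in electronic energy, 7.1 kcal/mol with zero-point energy: a correction of +0.9 kcal/mol. Four in five of 31 counted reactions of the class show a correction from +0.4 kcal/mol to +1.1 kcal/mol, median +0.7 kcal/mol. For a further reaction of the class: its electronic barrier plus 0.7 kcal/mol, margin 0.4 kcal/mol: enough in at least four of five counted reactions. Here: 6.9 kcal/mol by the sum, 7.1 kcal/mol by the calculation: 0.2 kcal/mol apart, inside the margin.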